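The 4-methoxyphenyl member: `COc1ccc(/[CH:4]=[CH:8]/[O:9][CH2:6][C:1]#[CH:5])cc1>>COc1ccc([C@H:4]([CH:5]=[C:1]=[CH2:6])[CH:8]=[O:9])cc1`. The fluoro member: `F/[CH:4]=[CH:8]/[O:9][CH2:6][C:1]#[CH:5]>>F[C@@H:4]([CH:5]=[C:1]=[CH2:6])[CH:8]=[O:9]`.

As drawn, from left to right, either reaction is a propargyl Claisen-type [3,3]-sigmatropic rearrangement to an allene.

Same in both reactions: the chain of reacting atoms C4, C8, O9, C6, C1, C5 and what happens along it. Each reactant is an ether. O9 links the alkene carbon C8, double-bonded to C4, to the methylene carbon C6 of a propargyl group; C6 is joined to C1, and C1 is triple-bonded to the terminal carbon C5. The new bond forms between C4 and C5, and O9-C6 breaks; at the transition state the reacting atoms form a ring of six atoms. Across the drawing, C8-O9 rises to a double bond, C4-C8 drops to a single bond, C6-C1 rises to a double bond, and C1-C5, triple in the reactant, is a double bond in the product.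

Now the one change. The 4-methoxyphenyl member carries its 4-methoxyphenyl group on C4, the fluoro member a fluorine atom on C4. The varied group sits directly on an atom that gains a bond. Products: in both, C8 ends up as an aldehyde carbon, and C5, C1 and C6 as an allene with a methylene end at C6. C4 is a stereocentre bearing hydrogen, the varied group, C8 and C5.

Either member's barrier starts from the reactant at its lowest located minimum; all barriers here come from one level, B3LYP-D3(BJ)/def2-SVP, in the gas phase; both kinds of energy rest on the geometries computed at B3LYP-D3(BJ)/def2-SVP, and the harmonic frequencies are computed there too; a gap is called only where it is larger than 1.0 kcal/mol; 298.15 K and 1 atm, ideal gas, are the conditions of the free energies. For the 4-methoxyphenyl member the barrier in electronic energy is 26.2 kcal/mol, for the fluoro member it is 24.1 kcal/mol: the two lie 2.1 kcal/mol apart, and the fluoro member has the lower barrier. The barriers in free energy are 25.5 kcal/mol for the 4-methoxyphenyl member and 23.0 kcal/mol for the fluoro member: the fluoro member has the lower barrier, by 2.5 kcal/mol. The 4-methoxyphenyl member's barrier moves by -0.7 kcal/mol from electronic energy to free energy, the fluoro member's by -1.1 kcal/mol; taken as the fluoro member's barrier less the 4-methoxyphenyl member's, the gap is -2.1 kcal/mol in electronic energy and -2.5 kcal/mol in free energy, a move of 0.4 kcal/mol. With 79 pairs of 54 reactions of this class counted, a barrier's move has a median size of 1.0 kcal/mol, a gap's move one of 0.5 kcal/mol, and eight of ten gaps move by no more than 1.0 kcal/mol; 64 of the pairs have a gap that is called in electronic energy: in free energy the order is kept in 62 of these, turned round in none and too close to call in 2; the count takes in this pair too. Turning to a further pair of the class, the gap in electronic energy carries over to free energy as it is, within 1.0 kcal/mol in eight cases of ten; against a gap's 0.5 kcal/mol, a barrier's own median move is 1.0 kcal/mol: twice as much or more; the 1.0 kcal/mol comes from the spread of the gaps' moves and says nothing of the error of the harmonic treatment. This pair's gap moves by 0.4 kcal/mol, within the allowance of 1.0 kcal/mol; and the order stands: the lower barrier is the fluoro member's in electronic energy and in free energy.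

How often such an estimate holds was counted on some computed cases of the class; for further cases it may hold less often.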